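Bonds to track in `C[Si](C)(C)[C@@H:4]1[C:9](=O)[CH:5]=[C:6]1c1ccoc1>>C[Si](C)(C)/[CH:4]=[C:6](\c1ccoc1)[CH:5]=[C:9]=O`: C9-C4 breaks, C9-C5 rises to a double bond, C6-C4 rises to a double bond, and C5-C6 drops to a single bond. Note to self: nothing forms between a new pair of atoms here, one bond breaks and three bonds change their order.

Reading the reactant: it is a cyclobutenone, and going round the four-membered ring gives C4, C9, C5, C6 and back to C4. C9 is the carbonyl carbon. C5 carries one hydrogen and is double-bonded to C6, and C6 carries the furan ring. C4 is the saturated ring carbon, with one hydrogen and the trimethylsilyl group, and it is the stereocentre of the drawn molecule.

For the bookkeeping, push the arrows round the ring: the electron pair of C9-C4 moves in between C4 and C6, and the pi pair of C5-C6 moves in between C5 and C9. That leaves an open chain. C4 is double-bonded to C6, C6 is singly bonded to C5, and C5 is double-bonded to C9, which keeps its oxygen, making the product a ketene. C9 starts with three neighbours, C4, C5 and the oxygen, and ends with two, with a double bond to each.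

The stereocentre at C4 is gone in the product. In its place the C6-C4 double bond has a drawn geometry: the trimethylsilyl group stands on the same side as the furan ring, across from the C5 arm. No bond inside the furan ring and no bond to silicon changes as drawn. Every bond on the list lies in the four-membered ring.

How high is the saddle point that links these two structures?

Energies are electronic, at B3LYP-D3(BJ)/def2-SVP; the barrier is counted from the minimum at the reactant end of the path; each number in a solvent rests on single points at the gas-phase geometries and is set against the gas phase; 0.5 kcal/mol or less counts as about the same. For this ring opening the calculation finds a barrier of 24.5 kcal/mol in the gas phase. For acetonitrile, the conductor-like model raises the barrier by 1.9 kcal/mol; SMD raises it by 2.3 kcal/mol. For toluene, the conductor-like model raises the barrier by 1.0 kcal/mol; SMD raises it by 1.5 kcal/mol. Of the two solvents in the conductor-like model, acetonitrile gives the higher barrier, by 0.9 kcal/mol. Charges are IAO charges. The labelled atoms are C4, C5, C6 and C9, the ring carbons of the cyclobutenone as drawn: C9-C4 breaks, C9-C5 and C6-C4 rise to double bonds, and C5-C6 drops to a single bond. At the transition state the labelled atoms bear 0.20 e more charge, signs aside, than at the reactant end of the path. In every 100 steps computed alike whose labelled atoms bear over 0.10 e more charge, signs aside, at the transition state, acetonitrile in the conductor-like model lowers the barrier in 62, raises it in 17 and leaves it about the same in 21: this step belongs to the 17 with the higher barrier; in SMD acetonitrile raises this step's barrier.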